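`[BH3-:3][NH3+:4].Fc1cccc([CH:5]=[O:9])c1`

Same reagent in both reactions, `[BH3-:3][NH3+:4]`, and the aldehyde is what changes. C5 is the carbonyl carbon, with O9 on it. In `[O:9]=[CH:5]c1cccc(F)c1` C5 carries a 3-fluorophenyl group, and in `COC([CH:5]=[O:9])OC` it carries a dimethoxymethyl group. That group is the one change, and it stands right on an atom that gains a bond. From the drawing: H3 moves from B3 to C5, and H4 moves from N4 to O9. Two bonds form, H3-C5 and H4-O9, and two break, B3-H3 and H4-N4. Full equation for the first member: `[BH3-:3][NH3+:4].Fc1cccc([CH:5]=[O:9])c1>>[BH2:3][NH2:4].Fc1cccc([CH2:5][OH:9])c1`.

The forecaster reasoned that the ring would be conjugated with the carbonyl. It expected part of that stabilisation to be given up at the transition state as C5 pyramidalises. The forecaster thought the meta fluorine would make C5 only somewhat more electrophilic. It reasoned that the aliphatic aldehyde would have no conjugation to lose. The forecaster expected the two methoxy groups to pull on C5 by induction. It concluded that both effects would push the same way and that the dimethoxymethyl member would have the lower barrier. It guessed a size for the gap too.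

Unless something else is named, an energy here is an electronic energy at ωB97M-V/def2-TZVP on geometries from B3LYP-D3(BJ)/def2-SVP in the gas phase, and a barrier is counted from the separated molecules. The blind forecast that the dimethoxymethyl member would have the lower barrier holds: the barrier in electronic energy above the separated molecules at ωB97M-V/def2-TZVP//B3LYP-D3(BJ)/def2-SVP in the gas phase for the 3-fluorophenyl member, 6.1 kcal/mol, is higher than that for the dimethoxymethyl member, 0.4 kcal/mol. As for the size of the gap, the blind forecast of 3.0 kcal/mol for the gap by which the dimethoxymethyl member would lie below the other, both barriers taken in electronic energy above the separated molecules at ωB97M-V/def2-TZVP//B3LYP-D3(BJ)/def2-SVP in the gas phase, came out 2.7 kcal/mol too small. The barrier in electronic energy above the separated molecules at ωB97M-V/def2-TZVP//B3LYP-D3(BJ)/def2-SVP in the gas phase of the dimethoxymethyl member lies 5.7 kcal/mol below that of the 3-fluorophenyl member. The barrier in electronic energy above the separated molecules at B3LYP-D3(BJ)/def2-SVP in the gas phase for the 3-fluorophenyl member, 0.8 kcal/mol, is higher than that for the dimethoxymethyl member, -6.8 kcal/mol. At the product side of the step, the reaction energy in electronic energy between the separate, relaxed molecules of the two sides at ωB97M-V/def2-TZVP//B3LYP-D3(BJ)/def2-SVP in the gas phase for the dimethoxymethyl member, -29.1 kcal/mol, is lower than that for the 3-fluorophenyl member, -21.3 kcal/mol.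

Next the transition states. By bond order is meant the Wiberg bond order in the IAO basis, at B3LYP-D3(BJ)/def2-SVP. The transition state is early in both members. The group stands on C5. The bond to ask about next is H3-C5, the new bond at that carbon, and B3-H3 shares its hydrogen. The optimised structures have lengths of 1.33 Å for H4-O9 and 1.41 Å for H3-C5 and 1.17 Å for H4-N4 and 1.37 Å for B3-H3 at the transition state of the 3-fluorophenyl member, and lengths of 1.40 Å for H4-O9 and 1.39 Å for H3-C5 and 1.13 Å for H4-N4 and 1.37 Å for B3-H3 at the transition state of the dimethoxymethyl member. The two members are about the same in the H3-C5 distance, the B3-H3 distance, the mean share of their change in bond order that the four forming and breaking bonds have made and the synchronicity, all at the transition state.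

H3 sits in two of the changing bonds: at the transition state of the 3-fluorophenyl member, B3-H3 and H3-C5 are about equally far along, and at the transition state of the dimethoxymethyl member, B3-H3 and H3-C5 are about equally far along. Now B3-H3 against the two bonds at H4. B3-H3 is further along than H4-O9 at the transition state of the 3-fluorophenyl member, and at the transition state of the 3-fluorophenyl member, B3-H3 is further along than H4-N4. At the transition state of the dimethoxymethyl member, B3-H3 is further along than H4-O9, and at the transition state of the dimethoxymethyl member, H4-N4 is less advanced than B3-H3. At H4 itself, at the transition state of the 3-fluorophenyl member, H4-O9 and H4-N4 are about equally far along.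

The two distances still to compare are H4-N4 and H4-O9. H4-N4 at the transition state of the dimethoxymethyl member, 1.13 Å, is shorter than that bond at the transition state of the 3-fluorophenyl member, 1.17 Å. H4-O9 at the transition state of the 3-fluorophenyl member, 1.33 Å, is shorter than that bond at the transition state of the dimethoxymethyl member, 1.40 Å. And the H4-O9 distance at the transition state: how does it go with the barrier in this pair?

In this pair the lower barrier in electronic energy above the separated molecules at ωB97M-V/def2-TZVP//B3LYP-D3(BJ)/def2-SVP in the gas phase goes with the longer H4-O9 distance at the transition state.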